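Which bonds have to be made and broken, atom by atom, in `O=C1CC[N+:1](=[CH2:4])[N-:7]1.CC(=O)[C:8]#[CH:6]>>CC(=O)[C:8]1=[CH:6][CH2:4][N:1]2CCC(=O)[N:7]21`? The step drawn here, read from left to right, is a 1,3-dipolar cycloaddition of an azomethine imine to an alkyne.

C4-C6 and N7-C8 are the two new bonds on the product side. Nothing is cleaved outright: C4-N1 drops to a single bond, and C6-C8, a triple bond on the left, is a double bond on the right.

The azomethine imine `[CH2:4]=[N+:1]1CCC(=O)[N-:7]1` is a five-membered ring of N1, N7 and three carbons, one of them a carbonyl carbon bonded to N7. N1 carries the formal plus charge and holds the methylene carbon C4 outside the ring by a double bond. N7 carries the formal minus charge. The alkyne `[CH:6]#[C:8]C(C)=O` is terminal: C6 bears one hydrogen and C8 bears an acetyl group.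

The product `CC(=O)[C:8]1=[CH:6][CH2:4][N:1]2CCC(=O)[N:7]12` has no formal charges. It has two five-membered rings that share N1 and N7, and the new ring consists of N1, C4, C6, C8 and N7. In that ring C4 is a methylene carbon, C6 carries a hydrogen, and C8 carries the acetyl group. N7 is bonded to N1, C8 and the carbonyl carbon.

By reaction energy is meant the difference between the separate, relaxed molecules of the two sides; one set of geometries, optimised at B3LYP-D3(BJ)/def2-SVP, serves both levels; the energies are electronic, in the gas phase. At B3LYP-D3(BJ)/def2-SVP this step's reaction energy is -64.0 kcal/mol; at B3LYP-D3(BJ)/def2-TZVP it is -53.6 kcal/mol; the shift is +10.4 kcal/mol. Over 448 counted steps of this class, the same change of level shifts the reaction energy by +9.2 kcal/mol in the median, by +8.2 kcal/mol to +10.2 kcal/mol in eight of ten; among those counted, this step lies over that span. With a further step of this class in hand, the class's rule gives that step's reaction energy at B3LYP-D3(BJ)/def2-TZVP as the one at B3LYP-D3(BJ)/def2-SVP plus 9.2 kcal/mol, allowing 1.0 kcal/mol, that span's farthest reach from its median; what the margin covers is the shift's spread among the counted steps, not the error of either level. For this step the rule yields -64.0 kcal/mol plus 9.2 kcal/mol, that is -54.8 kcal/mol; at B3LYP-D3(BJ)/def2-TZVP the calculation gives -53.6 kcal/mol, 1.2 kcal/mol away, outside the margin; without the median shift the two values lie 10.4 kcal/mol apart.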